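A: From `c1c2-c3[c:2]c(c(OC)cc3C(COC)=CCc2cc(c1)OC)OC[CH:4]=[CH2:3]>>COCC1=CCc2c(ccc(OC)c2)-c2c1cc(c1OC[CH:4][CH2:3][c:2]21)OC`, the bond to make is C3-C2. None breaks as drawn, and C3-C4 drops to a single bond.

B: What sits on the reacting atoms?

A: C2 is a ring carbon with an unpaired electron, flanked by the carbon that bears the allyl oxygen and the carbon that bears the other aryl ring. C3 is the terminal methylene of the allyl group. C4 is its inner carbon, joined through a methylene to that oxygen, and in the product C4 carries the unpaired electron.

B: What class of step is this?

A: The drawing shows a six-membered ring closure by an aryl radical onto an allyl group.

B: Take the double bond. How long is C3-C4 in the reactant?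

A: The calculation finds C3-C4 measuring 1.32 Å at the reactant end.

B: And at the saddle point, how far apart are C3 and C2, and what has become of C3-C4?

A: Here the optimised structure shows C3-C2 measuring 2.33 Å in the transition structure and C3-C4 measuring 1.34 Å in the transition structure.

B: What do those two bonds look like on the product side?

A: Its structure has a C3-C2 length of 1.51 Å at the path's product end and C3-C4 measuring 1.49 Å at the product end of the path.

B: What is the barrier?

A: For the energies, barriers start from the reactant-side minimum, in gas-phase electronic energy. The energies and coordinates stem from OrbMol v2, a neural network potential. The climb comes out as a 7.4 kcal/mol barrier. The path began from one starting conformer.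

B: And where does the step finish?

A: It comes with a reaction energy of -35.0 kcal/mol, from one end of the path to the other. The potential approximates ωB97M-V with def2-TZVPD.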